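`c1ccc([C:2]([CH:4]=[C:8]=[O:5])=[O:3])cc1.CO[C:10]#[CH:1]`

What does one swap on C2, phenyl for pentafluorophenyl, do to the barrier? The phenyl member, labelled: `c1ccc([C:2]([CH:4]=[C:8]=[O:5])=[O:3])cc1.CO[C:10]#[CH:1]>>CO[c:10]1[o:3][c:2](-c2ccccc2)[cH:4][c:8](=[O:5])[cH:1]1`. In `c1ccc([C:2]([CH:4]=[C:8]=[O:5])=[O:3])cc1`, C2 carries the phenyl group and the carbonyl oxygen O3, and it is joined through C4 to C8, which has double bonds to C4 and to O5. In `CO[C:10]#[CH:1]`, C10 carries the methoxy group and a triple bond to C1. Two bonds form, O3-C10 and C8-C1, and the two molecules become one ring, `CO[c:10]1[cH:1][c:8](=[O:5])[cH:4][c:2](-c2ccccc2)[o:3]1`. The other member starts from `[O:5]=[C:8]=[CH:4][C:2](=[O:3])c1c(F)c(F)c(F)c(F)c1F` and the same partner; it differs only in the five fluorines on the ring attached to C2.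

The varied group sits on C2. C2 itself forms neither new bond, but it is bonded to O3, one end of O3-C10. C8-C1 lies at the other end of the forming ring, with C4 between C2 and C8. Open points: does the barrier move at all, and in which direction? At each transition state, which of the two new bonds has come further? Does O3, the atom beside the varied group, carry a different charge? And does the end of the step differ?

Conventions for these notes: the level is ωB97M-V/def2-TZVP//B3LYP-D3(BJ)/def2-SVP in the gas phase and the energies are given in electronic energy, unless something else is named; a barrier is counted from the separated molecules. On the barrier itself, going from the pentafluorophenyl member to the phenyl member raises the barrier in electronic energy above the separated molecules at ωB97M-V/def2-TZVP//B3LYP-D3(BJ)/def2-SVP in the gas phase by 2.2 kcal/mol, from 7.7 kcal/mol to 9.9 kcal/mol.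

Now the two transition states, one member at a time. For the bond analysis, bond orders are Wiberg bond orders in the IAO basis and charges are IAO charges, at B3LYP-D3(BJ)/def2-SVP. The bond to look at is O3-C10, beside the varied group, set against C8-C1 at the other end. C8-C1 is further along than O3-C10 at the transition state of the phenyl member. The other member gets the same question: at the transition state of the pentafluorophenyl member, C8-C1 is further along than O3-C10. What about overall progress, the carbons at the ends of the new bonds, and how evenly the bonds move? The two members are about the same in the mean share of their change in bond order that the two forming bonds have made, the charge on C8, the charge on C10, the charge on C1 and the synchronicity, all at the transition state. Where on the path do the two saddle points sit? The transition state is early in both members. Now O3, the oxygen on C2. The charge on O3 at the transition state of the phenyl member, -0.50 e, is more negative than that at the transition state of the pentafluorophenyl member, -0.47 e. And once the ring is closed, where does each step end? The reaction energy in electronic energy between the separate, relaxed molecules of the two sides at ωB97M-V/def2-TZVP//B3LYP-D3(BJ)/def2-SVP in the gas phase for the pentafluorophenyl member, -71.3 kcal/mol, and that for the phenyl member, -70.8 kcal/mol, are about the same. Last note, the barrier once more: the barrier in electronic energy above the separated molecules at B3LYP-D3(BJ)/def2-SVP in the gas phase for the pentafluorophenyl member, 1.2 kcal/mol, is lower than that for the phenyl member, 3.0 kcal/mol.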